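`O=[C:1]1[CH2:5][C:3](c2cccc(Cl)c2)=[C:7](Cl)[CH2:8][O:4]1>>O=[C:1]=[O:4].Clc1cccc([C:3](=[CH2:5])[C:7](Cl)=[CH2:8])c1`

`O=[C:1]1[CH2:5][C:3](c2ccncc2)=[C:7](Cl)[CH2:8][O:4]1>>O=[C:1]=[O:4].Cl[C:7]([C:3](c1ccncc1)=[CH2:5])=[CH2:8]`

Read from left to right, both reactions drawn here are of one class: each is a retro-hetero-Diels-Alder loss of carbon dioxide from a 3,6-dihydro-2-pyranone to a diene.

Common to both reactions is the ring: six atoms, five of them carbon and one oxygen, closed as a cyclic ester, with a carbon-carbon double bond in it and a chlorine on one end of that double bond. The labelled atoms are arranged alike in the 3-chlorophenyl member and the 4-pyridyl member. The carbonyl carbon C1 is bound to the ring oxygen O4 and to the methylene carbon C5; C5 is bound to C3; C3 is double-bonded to C7, which bears the chlorine; C7 is bound to the second methylene carbon C8, and C8 is bound to O4. In each reaction C1-C5 and C8-O4 break, and no bond forms between atoms that were apart. Among the bonds that remain, C5-C3, C7-C8 and O4-C1 each rise to a double bond, and C3-C7 drops to a single bond. The one group that is changed stands on C3: a 3-chlorophenyl ring in the one member, and in the other a pyridine ring joined through the carbon para to its nitrogen. C3 stays bound to C5 and C7, and its two ring bonds change in order; C5, an atom of a breaking bond, is its direct neighbour. Each reaction gives carbon dioxide, built from C1, O4 and the carbonyl oxygen, and a diene with the chain C5, C3, C7, C8, with methylene ends at C5 and C8, the chlorine on C7 and the changed group on C3.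

Electronic energy and the gas phase hold for every barrier here; which barrier is the lower is said only for gaps over 1.0 kcal/mol; the energies at both levels rest on the geometries optimised at B3LYP-D3(BJ)/def2-SVP; for either member a barrier is the height above the reactant at its lowest located minimum.

At M06-2X/def2-TZVP the calculation gives 47.4 kcal/mol for the 3-chlorophenyl member and 50.7 kcal/mol for the 4-pyridyl member; the 3-chlorophenyl member's is the lower by 3.3 kcal/mol.

The 3-chlorophenyl member comes to a barrier of 45.5 kcal/mol at ωB97M-V/def2-TZVP, the 4-pyridyl member to one of 48.7 kcal/mol: the 3-chlorophenyl member has the lower one, by 3.2 kcal/mol.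

The change from M06-2X/def2-TZVP to ωB97M-V/def2-TZVP moves the 3-chlorophenyl member's barrier by -1.9 kcal/mol and the 4-pyridyl member's by -2.0 kcal/mol; with its sign, as the 4-pyridyl member's barrier less the 3-chlorophenyl member's, the gap reads +3.3 kcal/mol and then +3.2 kcal/mol: a move of 0.1 kcal/mol.

With 387 pairs of 306 reactions of this class counted, a gap moves by 0.2 kcal/mol in the median where a barrier moves by 1.5 kcal/mol (sizes alone), and by 0.4 kcal/mol or less in eight pairs of ten; of the 255 pairs whose gap is called at M06-2X/def2-TZVP, the order is kept at ωB97M-V/def2-TZVP by 243, turned round by none and too close to call for 12; this pair is one of those counted.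

Should a further pair of this class come up, the gap at M06-2X/def2-TZVP carries over to ωB97M-V/def2-TZVP as it is, within 0.4 kcal/mol in eight cases of ten; the barriers themselves move at least twice as far: 1.5 kcal/mol in the median against 0.2 kcal/mol; what is counted is how the change of level carries through a pair, not the error of either level.

With 0.1 kcal/mol, the move of this pair's gap lies within the 0.4 kcal/mol that eight of ten keep; the order of the two holds, with the 3-chlorophenyl member the lower at M06-2X/def2-TZVP as at ωB97M-V/def2-TZVP.

How often such an estimate holds was counted on some computed cases of the class; for further cases it may hold less often.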